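The forecaster could see the structures, the bonds that change, the level and the medium. It could see no number of the calculation. I start from the same place, with the drawing: `CC(=O)[CH:7]=[N+:9]=[N-:6].FC(F)(F)c1ccc(C[C:2]#[CH:1])cc1>>CC(=O)[C@@H:7]1[N:9]=[N:6][C:2](Cc2ccc(C(F)(F)F)cc2)=[CH:1]1`.

The step drawn here, read from left to right, is a 1,3-dipolar cycloaddition of a diazo compound to an alkyne.

Partner A is `CC(=O)[CH:7]=[N+:9]=[N-:6]`, which bears N6, C7 and N9, and partner B is `[CH:1]#[C:2]Cc1ccc(C(F)(F)F)cc1`, which bears C1 and C2.

I read the atoms one by one. C7 carries the acetyl group and is bonded to N9. N6 is the end nitrogen of the diazo unit. C1 is the terminal alkyne carbon and still has its hydrogen. C2 carries the methylene group, and that group leads to the ring with the trifluoromethyl group. Two bonds form: C7-C1 and N6-C2. C7-N9 drops to a single bond, and C1-C2 drops from a triple to a double bond. The product has a ring of five atoms: C7, N9, N6, C2 and C1.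

Now I go through the forecast. The forecaster reasoned that the acyl group would make partner A a stabilized dipole. The forecaster judged partner B to be an unactivated alkyne. The forecaster argued that the methylene group would insulate the ring from the triple bond. The forecaster concluded that this addition should be slow to go.

Then came the geometry. The forecaster thought C7 would be the more polarizable end of the dipole. The forecaster thought C1 would be the more accessible alkyne carbon. The forecaster expected a shorter distance for C7-C1 than for N6-C2. Both distances were expected to stay away from their product values. The alkyne was expected to stay only slightly bent. The forecaster concluded that the transition state would be early.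

Now I turn to the calculation, one item at a time. I take the carbon-carbon contact to begin with. The optimised structure has a C7-C1 distance of 2.20 Å at the transition state. The forecast of 2.22 Å for C7-C1 came out 0.02 Å too long, which counts as a hit.

Next I take the contact between nitrogen and carbon. The calculation has an N6-C2 distance of 2.27 Å. The forecast of 2.42 Å for N6-C2 came out 0.15 Å too long, which counts as a hit.

Does anything stand between the two ends of the path? The path runs in one stage.

I go to the other end of the path and look at the finished ring. There I find a C7-C1 distance of 1.49 Å at the product end of the path and an N6-C2 distance of 1.43 Å.

How far have the bonds come? I need a measure for that: bond orders are Wiberg bond orders in the IAO basis and charges are IAO charges, at B3LYP-D3(BJ)/def2-SVP. Back at the transition state, the bond order of C7-C1 at the transition state, 0.32, and that of N6-C2, 0.28, are about the same. C7-C1 stands at 31% of its change in bond order at the transition state, and N6-C2 stands at 25% of its change in bond order. The two forming bonds have made 28% of their change in bond order on average.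

I also want the bonds that the partners bring with them. For those I read a bond order of 1.26 for C7-N9, a bond order of 2.52 for C1-C2 and a bond order of 2.28 for N9-N6. One more number belongs to the two forming bonds: the calculation gives a synchronicity of 0.89 at the transition state.

As to the look of the transition state, the blind forecast that the transition state would be early holds: this is an early transition state.

Next comes the charge between the partners. Partner A has given up 0.05 e of charge at the transition state, and partner B has taken up 0.05 e of charge at the transition state.

Energy is left for the end. Unless something else is named, an energy here is an electronic energy at PBE0-D3(BJ)/def2-TZVP on geometries from B3LYP-D3(BJ)/def2-SVP in the gas phase and a barrier is counted from the complex of the two partners. I take the two ends of the path to begin with, and the step comes with a -46.7 kcal/mol reaction energy at PBE0-D3(BJ)/def2-TZVP//B3LYP-D3(BJ)/def2-SVP in the gas phase, in electronic energy, between the minima at the two ends of the path.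

One height remains. The climb comes out as a barrier of 20.8 kcal/mol at PBE0-D3(BJ)/def2-TZVP//B3LYP-D3(BJ)/def2-SVP in the gas phase, in electronic energy, above the complex of the two partners. The blind forecast of 18.0 kcal/mol for the barrier in electronic energy above the complex of the two partners at PBE0-D3(BJ)/def2-TZVP//B3LYP-D3(BJ)/def2-SVP in the gas phase came out 2.8 kcal/mol too low.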